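`CC[CH:6]=[C:1]=O.C[C:4](C)=[C:2]=O`

Two bonds have to be made, C6-C2 and C1-C4, and each joins one ketene to the other. In the same step C6-C1 drops to a single bond, and C4-C2 drops to a single bond. C6 carries the ethyl group of `CC[CH:6]=[C:1]=O`, C4 carries the two methyl groups of `C[C:4](C)=[C:2]=O`, and C1 and C2 each keep their oxygen. The drawn product `CCC1C(=O)C(C)(C)C1=O` is a four-membered carbon ring with two carbonyl groups on it. As drawn, from left to right, this step is a [2+2] cycloaddition of two ketenes to a cyclobutane-1,3-dione.

This discussion concerns one saddle point. Its geometry and those of the minima on both sides were optimised at B3LYP-D3(BJ)/def2-SVP, and every other level taken up below is a single point on those geometries. Two questions stand open. How high is the barrier at each level, and what is the reaction energy there? How far does each single point lie from the geometry's own level?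

The level is B3LYP-D3(BJ)/def2-SVP in the gas phase and the energies are given in electronic energy, unless something else is named; a barrier is counted from the separated molecules. The reference for the discussion is a barrier of 16.5 kcal/mol in electronic energy above the separated molecules at B3LYP-D3(BJ)/def2-SVP in the gas phase. Beside it stands a reaction energy of -32.1 kcal/mol in electronic energy between the separate, relaxed molecules of the two sides at B3LYP-D3(BJ)/def2-SVP in the gas phase.

The first single point to examine keeps the functional of the geometry's level and takes another basis set. The calculation assigns the step a barrier of 15.8 kcal/mol in electronic energy above the separated molecules at B3LYP-D3(BJ)/6-31G(d)//B3LYP-D3(BJ)/def2-SVP in the gas phase. Its companion figure is a reaction energy of -33.0 kcal/mol in electronic energy between the separate, relaxed molecules of the two sides at B3LYP-D3(BJ)/6-31G(d)//B3LYP-D3(BJ)/def2-SVP in the gas phase. Set against B3LYP-D3(BJ)/def2-SVP, B3LYP-D3(BJ)/6-31G(d)//B3LYP-D3(BJ)/def2-SVP moves the barrier, counted from the separated molecules, by 0.7 kcal/mol, which counts as about the same, both in electronic energy in the gas phase.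

With that basis set kept, a further single point comes next. Here the step is assigned a barrier of 23.0 kcal/mol in electronic energy above the separated molecules at B3LYP/6-31G(d)//B3LYP-D3(BJ)/def2-SVP in the gas phase. For the two sides of the reaction there is a reaction energy of -25.4 kcal/mol in electronic energy between the separate, relaxed molecules of the two sides at B3LYP/6-31G(d)//B3LYP-D3(BJ)/def2-SVP in the gas phase. Set against B3LYP-D3(BJ)/def2-SVP, B3LYP/6-31G(d)//B3LYP-D3(BJ)/def2-SVP raises the barrier, counted from the separated molecules, by 6.6 kcal/mol, both in electronic energy in the gas phase.

Another functional enters now, on the basis set of the geometry's own level. On the same geometries the step comes out with a barrier of 19.0 kcal/mol in electronic energy above the separated molecules at ωB97X-D/def2-SVP//B3LYP-D3(BJ)/def2-SVP in the gas phase. Its counterpart for the whole step is a reaction energy of -38.6 kcal/mol in electronic energy between the separate, relaxed molecules of the two sides at ωB97X-D/def2-SVP//B3LYP-D3(BJ)/def2-SVP in the gas phase. Set against B3LYP-D3(BJ)/def2-SVP, ωB97X-D/def2-SVP//B3LYP-D3(BJ)/def2-SVP raises the barrier, counted from the separated molecules, by 2.6 kcal/mol, both in electronic energy in the gas phase.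

The remaining single point has that same functional with a further basis set. On those geometries the step carries a barrier of 20.0 kcal/mol in electronic energy above the separated molecules at ωB97X-D/6-311+G(d,p)//B3LYP-D3(BJ)/def2-SVP in the gas phase. The step as a whole comes with a reaction energy of -34.5 kcal/mol in electronic energy between the separate, relaxed molecules of the two sides at ωB97X-D/6-311+G(d,p)//B3LYP-D3(BJ)/def2-SVP in the gas phase. Set against B3LYP-D3(BJ)/def2-SVP, ωB97X-D/6-311+G(d,p)//B3LYP-D3(BJ)/def2-SVP raises the barrier, counted from the separated molecules, by 3.6 kcal/mol, both in electronic energy in the gas phase.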